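Reaction for these notes: `CS[C:3](=[S:9])[O:2][CH2:4][C@@H:8](C)C(C)C>>CS[C:3]([SH:9])=[O:2].CC(C)[C:8](C)=[CH2:4]`. As drawn, from left to right, this step is a Chugaev elimination.

H8-S9 has to be made; H8-C8 and C4-O2 have to be broken. The left side is one open-chain molecule with no ring in it. Its hub is C3, which carries three things: a methylthio group, S9 by a double bond, and O2 by a single bond. From O2 the chain runs on to C4, a methylene carbon, and from there to C8. As drawn, C8 is a stereocentre with four different neighbours: H8, a methyl group, an isopropyl group and C4. So the hydrogen to be moved stands on a tertiary carbon, and O2 stands on the primary carbon next to it. S9 and C8 are four bonds apart along the chain, through C3, O2 and C4. At the saddle point the reacting atoms form a ring of six atoms: H8, S9, C3, O2, C4 and C8.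

The right side has two molecules. In the small one, O2-C3 rises to a double bond, C3-S9 drops to a single bond, and S9 now bears the former H8. In the other, an alkene, C8-C4 rises to a double bond; C4 is a terminal methylene, and C8 has stopped being a stereocentre. The methylthio group on C3 and the methyl and isopropyl groups on C8 take part in none of the bond changes.

Barriers from the reactant at its lowest located minimum, in electronic energy, in the gas phase, on geometries optimised at B3LYP-D3(BJ)/def2-SVP. +5.6 kcal/mol: by so much this step's barrier moves from B3LYP-D3(BJ)/def2-SVP, 37.8 kcal/mol, to ωB97M-V/def2-TZVP, 43.4 kcal/mol. Of its class 73 steps are computed alike: for them that move has a median of +6.2 kcal/mol, and eight of ten lie between +5.4 kcal/mol and +7.7 kcal/mol: this step lies inside that span. A next step of this class computed alike: its barrier at B3LYP-D3(BJ)/def2-SVP plus the class's median, give or take 1.5 kcal/mol, is what to expect at ωB97M-V/def2-TZVP: it held in eight of ten or more of these steps. For this step too the sum came within the allowance: 44.0 kcal/mol, 0.6 kcal/mol from its barrier at ωB97M-V/def2-TZVP; without the median added the miss is 5.6 kcal/mol; this step is one of the 73 steps counted.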